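`CS(=O)(=O)[N:2]=[N+:5]=[N-:8].c1csc([C:4]#[CH:3])c1`

Two bonds have to be made in this step: N2-C3 and N8-C4. No bond is marked as breaking outright. As drawn, the reaction is `CS(=O)(=O)[N:2]=[N+:5]=[N-:8].c1csc([C:4]#[CH:3])c1>>CS(=O)(=O)[n:2]1[n:5][n:8][c:4](-c2cccs2)[cH:3]1`.

The step drawn here, read from left to right, is a 1,3-dipolar cycloaddition of an azide to an alkyne.

Start with the left side. In `CS(=O)(=O)[N:2]=[N+:5]=[N-:8]` the chain N2, N5, N8 hangs from the sulfur through N2, and that sulfur also carries a methyl group and two oxygens. N5 has the formal plus charge and N8 the formal minus charge. In `c1csc([C:4]#[CH:3])c1` the triple bond joins C3, the terminal carbon with its hydrogen, to C4, which is attached to a thiophene ring at the ring carbon next to sulfur.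

Now the right side. The product `CS(=O)(=O)[n:2]1[cH:3][c:4](-c2cccs2)[n:8][n:5]1` holds a new five-membered ring with three nitrogens in a row and two carbons. Reading round that ring from the labels: N2 is bonded to N5 and to C3, N8 is bonded to N5 and to C4, and C3 is bonded to C4. The sulfonyl group stays on N2, the thiophene ring stays on C4, and C3 keeps its hydrogen. C3-C4 is drawn as a triple bond on the left and stands as a ring bond on the right. N5-N8 belongs to the azide chain on the left and to the ring on the right.

Conventions for these notes: unless the sentence names something else, read every energy as electronic energy at B3LYP-D3(BJ)/def2-SVP in the gas phase and every barrier as measured from the complex of the two partners. Also, the bond orders are of Wiberg's kind, in the IAO basis.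

The pairs to watch along the path are N2 with C3 and N8 with C4. Once 25% of the stretch of the path in which the bonds change lies behind, the electronic energy at B3LYP-D3(BJ)/def2-SVP in the gas phase has come to 21.2 kcal/mol above the complex of the two partners; N2-C3 measures 2.19 Å (bond order 0.25), N8-C4 measures 2.28 Å (0.24).

Where does the transition state lie? The transition state is reached at 29% of the stretch of the path in which the bonds change.

How high is that saddle point? The calculation finds a barrier of 21.4 kcal/mol in electronic energy above the complex of the two partners at B3LYP-D3(BJ)/def2-SVP in the gas phase. Recomputed, the climb comes out as a barrier of 24.7 kcal/mol in electronic energy above the complex of the two partners at ωB97M-V/def2-TZVP//B3LYP-D3(BJ)/def2-SVP in the gas phase.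

How far have the two forming bonds come at that saddle point? At the transition state the two forming bonds stand, on average, at 23% of their change in bond order; under 40% counts as early and over 60% as late, so it is early; the per cent of the stretch measures something else, the place on the way.

The path runs in one stage.

Next stop on the path: the same four atoms, N2, C3, N8 and C4. Once 96% of the stretch of the path in which the bonds change lies behind, the electronic energy at B3LYP-D3(BJ)/def2-SVP in the gas phase has come to 42.2 kcal/mol below the complex of the two partners; N2-C3 measures 1.43 Å (bond order 1.15), N8-C4 measures 1.44 Å (1.18).

The point at 96% of that stretch is not the path's end: its energy stands 18.0 kcal/mol above the minimum at the product end of the path. The whole step has a reaction energy that comes to -60.2 kcal/mol in electronic energy between the minima at the two ends of the path at B3LYP-D3(BJ)/def2-SVP in the gas phase.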